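How high is the barrier of this step, when one saddle point can be quoted as several different numbers?

Let us start with the drawing, `CC(=O)[CH:6]=[N+:9]=[N-:4].Clc1ccc(C[C:7]#[CH:1])cc1>>CC(=O)[C@H:6]1[N:9]=[N:4][C:7](Cc2ccc(Cl)cc2)=[CH:1]1`, and look at what sits on the reacting atoms. C6 carries an acetyl group and one hydrogen, and it is bonded to N9, which is bonded to N4. C7 carries a methylene group that leads to a ring with a chlorine on it, and C1 carries only its hydrogen. Two bonds form, C6-C1 and N4-C7, and they close a ring of five atoms: C6, N9, N4, C7 and C1.

As drawn, from left to right, this step is a 1,3-dipolar cycloaddition of a diazo compound to an alkyne.

Before any calculation, what might one say from these groups? The forecaster reasoned that the acetyl group would draw electron density from C6 and make that carbon a poorer nucleophile. The forecaster judged the alkyne to be essentially unactivated. The forecaster argued that the diazo compound would then have to attack through C6 and that the acetyl group should raise the barrier against a plain diazoalkane. The forecaster assumed that the s-trans transition state would give up overlap between the carbonyl and C6 and should cost some energy, but it was mistaken to tie lost overlap to that shape, since a carbonyl turned s-trans to C6-N9 is still conjugated. For the overall energy the forecaster expected a strongly downhill step. It reasoned that one pi bond of the alkyne and one pi bond of the diazo unit would give way to two new sigma bonds. It thought that the lost conjugation of the acetyl group with the diazo system should temper the release.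

Now the calculation. Here the level is ωB97M-V/def2-TZVP//B3LYP-D3(BJ)/def2-SVP in the gas phase, energies are told in electronic energy and a barrier is measured from the separated molecules, save where something else is named. The step has a barrier that comes to 17.4 kcal/mol in electronic energy above the separated molecules at ωB97M-V/def2-TZVP//B3LYP-D3(BJ)/def2-SVP in the gas phase. The blind forecast of 21.0 kcal/mol for the barrier in electronic energy above the separated molecules at ωB97M-V/def2-TZVP//B3LYP-D3(BJ)/def2-SVP in the gas phase turned out 3.6 kcal/mol too high.

That is the bare electronic energy, and the other kinds of energy start from it. Zero-point energy is the vibrational energy that a molecule keeps even in its lowest vibrational state. With that term included the step has a barrier that comes to 18.5 kcal/mol in electronic energy with zero-point energy above the separated molecules at ωB97M-V/def2-TZVP//B3LYP-D3(BJ)/def2-SVP in the gas phase. Enthalpy comes next and has a barrier that comes to 18.0 kcal/mol in enthalpy above the separated molecules at ωB97M-V/def2-TZVP//B3LYP-D3(BJ)/def2-SVP in the gas phase. Free energy brings a barrier that comes to 30.5 kcal/mol in free energy (harmonic, 1 atm) above the separated molecules at ωB97M-V/def2-TZVP//B3LYP-D3(BJ)/def2-SVP in the gas phase. The treatment of the low modes brings a barrier that comes to 32.1 kcal/mol in free energy (low modes after Grimme, 1 atm) above the separated molecules at ωB97M-V/def2-TZVP//B3LYP-D3(BJ)/def2-SVP in the gas phase. The standard state is the last choice. One choice of it gives a barrier that comes to 28.6 kcal/mol in free energy (harmonic, 1 M) above the separated molecules at ωB97M-V/def2-TZVP//B3LYP-D3(BJ)/def2-SVP in the gas phase. The low modes with that same choice give a barrier that comes to 30.2 kcal/mol in free energy (low modes after Grimme, 1 M) above the separated molecules at ωB97M-V/def2-TZVP//B3LYP-D3(BJ)/def2-SVP in the gas phase.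

So far every barrier starts from the separated molecules. The two partners also form a complex, and that minimum is a second place to start. That start gives a barrier that comes to 23.6 kcal/mol in electronic energy above the complex of the two partners at ωB97M-V/def2-TZVP//B3LYP-D3(BJ)/def2-SVP in the gas phase. In free energy the same start gives a barrier that comes to 25.0 kcal/mol in free energy (harmonic, 1 M) above the complex of the two partners at ωB97M-V/def2-TZVP//B3LYP-D3(BJ)/def2-SVP in the gas phase.

Last comes where the step leads. The blind forecast of -37.0 kcal/mol for the reaction energy in electronic energy between the separate, relaxed molecules of the two sides at ωB97M-V/def2-TZVP//B3LYP-D3(BJ)/def2-SVP in the gas phase turned out 13.3 kcal/mol too high. The two sides have a reaction energy that comes to -50.3 kcal/mol in electronic energy between the separate, relaxed molecules of the two sides at ωB97M-V/def2-TZVP//B3LYP-D3(BJ)/def2-SVP in the gas phase. The path has a reaction energy that comes to -44.2 kcal/mol in electronic energy between the minima at the two ends of the path at ωB97M-V/def2-TZVP//B3LYP-D3(BJ)/def2-SVP in the gas phase.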